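How far along its path does the saddle point lie in this step, `O=[C:9]1[CH:5]=[C:6](Cl)[C@@H:1]1F>>O=[C:9]=[CH:5]/[C:6](Cl)=[CH:1]/F`, and does the step go with its class?

Let us begin with the bonds that change. C9-C1 breaks, and it is the one bond that breaks. No new bond forms between atoms that were apart. C9-C5 rises to a double bond. C6-C1 rises to a double bond. C5-C6 drops to a single bond. Those four bonds carry the whole change, and every one of them lies in the ring of the starting molecule.

Now put the two structures side by side. The reactant is `O=[C:9]1[CH:5]=[C:6](Cl)[C@@H:1]1F`, and the product is `O=[C:9]=[CH:5]/[C:6](Cl)=[CH:1]/F`.

As drawn, from left to right, this step is an electrocyclic ring opening of a cyclobutenone to a vinylketene.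

Walk round the reactant atom by atom. The ring has four members: C9, C5, C6 and C1. C9 is the carbonyl carbon. It carries the oxygen and is bonded to C5 and C1. C5 carries one hydrogen and is joined to C6 by the double bond of the ring. C6 carries the chlorine and is bonded to C1. C1 closes the ring onto C9, and it carries one hydrogen and the fluorine. It is also the stereocentre of the molecule.

So the bond that breaks joins the carbonyl carbon to the carbon that bears fluorine. The chlorine stands on C6, the neighbour of C1, and across the ring from C9. C5, the neighbour of C9, bears only its hydrogen.

Now read the product along its chain. C9 stands at one end, with its oxygen still attached, and it is now the central carbon of the ketene unit, doubly bonded to both the oxygen and C5. C5 keeps its hydrogen and links that unit to C6. C6 keeps the chlorine. C1 stands at the other end of the chain and keeps both its hydrogen and its fluorine. No atom has moved from one carbon to another: every substituent stays on the carbon that bore it in the ring.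

How far a bond has come means the share that it has made of its change in Wiberg bond order between the path's two ends; energies are electronic, at B3LYP-D3(BJ)/def2-SVP, in the gas phase, counted from the minimum at the reactant end of the path.

This step's barrier is 21.0 kcal/mol and its reaction energy -2.2 kcal/mol.

At the saddle point C9-C1 measures 2.10 Å (bond order 0.40).

At the saddle point the breaking bond has come 57% of its way; its class, 632 steps computed alike, has a median of 59%, with eight of ten from 56% to 63%: this step lies at the lower edge of that span, within a point of its end.

These steps split at their median reaction energy, -1.5 kcal/mol: the half with the lower reaction energies has its saddle points at a median of 58%, the other half at 60%: in this class the bonds have come less far at the saddle points of the steps with the lower reaction energies; this step is of the half with the lower reaction energies.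

Its class beside two others computed alike, in the order of their median reaction energies; each gives that median and the median of how far the bonds have come at the saddle points: a 1,3-dipolar cycloaddition of an azomethine ylide to an alkyne, 123 steps: -67.2 kcal/mol, 21%; a cycloreversion of a primary ozonide to a carbonyl oxide and a carbonyl compound, 32 steps: -10.1 kcal/mol, 54%; this step's class, 632 steps: -1.5 kcal/mol, 59%.

Eight of ten or more of the steps of this step's class keep within 4 points of its median; allow for as much on a next step of the class; less far the lower that next step's reaction energy.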